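Which bonds change when `CC(C)C[CH2:8][CH2:5][N+:6](C)(C)[O-:3]>>CC(C)C[CH:8]=[CH2:5].C[N:6](C)[OH:3]` runs, and how high is its barrier?

Start with what the drawing gives you. On the left stands a single molecule, a carbon chain that ends at nitrogen. N6 carries four groups: two methyl groups, C5 and O3. The drawing puts a formal plus charge on N6 and a formal minus charge on O3. C5 is a methylene carbon joined to N6 on one hand and to C8 on the other. C8 is a methylene carbon as well. It carries H8, and its other carbon neighbour is the methylene end of an isobutyl group.

Now trace the atoms from O3 to H8: the line runs through N6, C5 and C8. Both ends of that line belong to the same molecule, so no second reactant is needed.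

Turn to the right side, where two molecules stand. `[CH2:5]=[CH:8]CC(C)C` holds the chain with its double bond between C8 and C5. `C[N:6](C)[OH:3]` holds N6 with its two methyl groups and O3, and O3 now carries the former H8. Both products are drawn with no formal charge.

Reading the two sides against each other gives the list of changes. H8-O3 forms. H8-C8 breaks. C5-N6 breaks. C8-C5 rises to a double bond. The isobutyl group stays on C8, and both methyl groups stay on N6. All four changes belong to the same step, with one saddle point between the reactant and the two products.

No structure was relaxed in a solvent: each number there rests on single points at the gas-phase geometries and is set against the gas phase; energies are electronic, at B3LYP-D3(BJ)/def2-SVP, the barrier counted from the minimum at the reactant end of the path; 0.5 kcal/mol or less counts as about the same.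

The calculation arrives at a barrier of 17.3 kcal/mol in the gas phase.

At the end of the step, C5 still has both of its hydrogens, while C8 keeps one.

For acetonitrile, the conductor-like model raises the barrier by 5.5 kcal/mol; SMD raises it by 4.2 kcal/mol.

For toluene, the conductor-like model raises the barrier by 3.0 kcal/mol; SMD raises it by 1.7 kcal/mol.

Acetonitrile leaves the barrier 2.5 kcal/mol above where toluene leaves it, both in the conductor-like model.

The charges are IAO charges.

The named atoms are H8 on C8, O3 on N6, and the carbons C5 and C8 of the chain, together with N6 itself: H8-O3 forms, H8-C8 breaks, C5-N6 breaks and C8-C5 rises to a double bond.

The named atoms bear 0.21 e less charge, whatever its sign, at the transition state than at the reactant end of the path.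

In every 100 steps computed alike whose named atoms bear over 0.10 e less charge, signs aside, at the transition state, acetonitrile in the conductor-like model lowers the barrier in 31, raises it in 33 and leaves it about the same in 36: this step belongs to the 33 with the higher barrier; in SMD acetonitrile raises this step's barrier. For steps of this kind the more reliable ωB97M-V/def2-TZVP puts the gas-phase barrier about 9 kcal/mol higher than B3LYP-D3(BJ)/def2-SVP does, which would make it about 26 kcal/mol for this step.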